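`CN1CCc2c(c(-c3cc[c:4]([Br:1])cc3)cn2Cc2ccccc2)C1.[Cu:5]<-1([N:2]2C(=[O:6])CCC2)<-[NH:3](C)CC[NH]1C`

The bonds around Cu5, C4 and Br1 carry this step: `CN1CCc2c(c(-c3cc[c:4]([Br:1])cc3)cn2Cc2ccccc2)C1.[Cu:5]<-1([N:2]2C(=[O:6])CCC2)<-[NH:3](C)CC[NH]1C>>[Cu:5]<-1([c:4]2ccc(cc2)-c2c3c(CCN(C)C3)n(c2)Cc2ccccc2)(<-[NH:3](CC[NH]1C)C)([N:2]1C(=[O:6])CCC1)[Br:1]`. By the drawing, Cu5-C4 and Cu5-Br1 form, and C4-Br1 breaks. What happens here is the cleavage of an aryl-halogen bond at a neutral copper complex, an oxidative addition. In the organic partner, C4 belongs to a benzene ring whose opposite carbon bears a pyrrole; that pyrrole is fused to a six-membered ring holding an N-methyl amine, and its own nitrogen carries a benzyl group. Both geometries and energies were obtained with a neural network potential named OrbMol v2. The ligands of Cu5 at the start include dimethylethylenediamine and a deprotonated pyrrolidinone. Cu5 carries N2 of the five-membered lactam ring and both nitrogens of the diamine chain, one of which bears H3. At the start the two molecules form a single complex. The aryl halide is not yet bound to Cu5 at the start, and its approach is part of the climb. In the end drawing, the aryl group, Br1, N2 and the diamine all sit on Cu5.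

How far does C4-Br1 stretch before the metal has taken both atoms? At the transition state C4-Br1 stands at 2.24 Å; it is 1.90 Å in the reactant form and 3.06 Å in the product form. Cu5-C4 moves from 2.04 Å at the transition state to 1.91 Å in the product form; at the saddle point Cu5-Br1 is 2.38 Å, in the product form 2.35 Å. What becomes of the angles around Cu5, and of its bond to the lactam nitrogen? The angle C4-Cu5-Br1 runs from 60° in the transition state to 91° in the product form. At the saddle point the angle N2-Cu5-C4 is 99°, in the product form 84°. Cu5-N2 moves from 1.99 Å in the transition state to 1.90 Å in the product form. Does the amine hydrogen H3 stay in contact with the lactam oxygen O6 along the way? The contact H3···O6 passes from 2.0 Å in the reactant form to 1.8 Å at the saddle and to 2.0 Å in the product form.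

What does the climb cost, and where does the step end? OrbMol v2 aims to copy ωB97M-V/def2-TZVPD; a small network trained at this level on similar steps corrected its electronic energies. The complex was taken as a singlet throughout. Zero-point energy is left out of the electronic energies. Gas-phase electronic energy is meant, measured from the starting minimum. The way up to the transition state carries an activation barrier of 13.7 kcal/mol. Only one starting conformer and arrangement of the partners was followed. The step ends 8.7 kcal/mol above its start. From the product form, the step has a return barrier of 5.0 kcal/mol. This is a single step of the cycle, from a complex treated as formed. One nitrogen of the chelating ligand is held only loosely by copper once this step has ended.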